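The frontier orbitals of two molecules open this step: partner A is `C[N-:5][N+:3]#[C:6]C#N`, which bears N3, N5 and C6, and partner B is `CS(=O)(=O)[C:1]#[N:7]`, which bears C1 and N7. Which of them has electrons to give to the other? The calculation places the HOMO of partner A at -7.0 eV at B3LYP-D3(BJ)/def2-SVP and the LUMO of partner A at -2.2 eV at B3LYP-D3(BJ)/def2-SVP. It also places the HOMO of partner B at -9.2 eV at B3LYP-D3(BJ)/def2-SVP and the LUMO of partner B at -1.3 eV at B3LYP-D3(BJ)/def2-SVP. Two pairings of a filled with an empty orbital are open. The gap from the HOMO of partner A to the LUMO of partner B at B3LYP-D3(BJ)/def2-SVP, 5.6 eV, is smaller than the gap from the HOMO of partner B to the LUMO of partner A at B3LYP-D3(BJ)/def2-SVP, 7.0 eV.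

What has to change in the structures? Drawn with labels, the step runs `C[N-:5][N+:3]#[C:6]C#N.CS(=O)(=O)[C:1]#[N:7]>>CS(=O)(=O)[c:1]1[n:5](C)[n:3][c:6](C#N)[n:7]1`. As drawn, from left to right, this step is a 1,3-dipolar cycloaddition of a nitrile imine to a cyano group. Two bonds form, C6-N7 and N5-C1. The atoms N5, N3 and C6 of partner A and the atoms C1 and N7 of partner B make up a ring of five atoms. N5 carries the methyl group, C6 the cyano group and C1 the methylsulfonyl group. Do the bonds change in a single stretch of the path, and is either new bond further along at the transition state?

The optimised saddle point has lengths of 2.36 Å for C6-N7 and 2.14 Å for N5-C1 at the transition state. The product end has a C6-N7 distance of 1.37 Å at the product end of the path and an N5-C1 distance of 1.36 Å.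

How far has each new bond come? Here, by bond order is meant the Wiberg bond order in the IAO basis, by charge the IAO charge, at B3LYP-D3(BJ)/def2-SVP. The saddle point carries a bond order of 0.18 for C6-N7 at the transition state and a bond order of 0.25 for N5-C1. On average the two forming bonds stand at 16% of their change in bond order, and the transition state is early. N5-C1 and C6-N7 are about equally far along at the transition state, with a synchronicity of 0.85 at the transition state. Along the path the bonds change in one stage.

Which way has charge moved by this point? Partner A has given up 0.14 e of charge at the transition state, and partner B has taken up 0.14 e of charge at the transition state.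

What does it cost to bend each partner into shape? From here on, unless something else is named, an energy here is an electronic energy at ωB97M-V/def2-TZVP on geometries from B3LYP-D3(BJ)/def2-SVP in the gas phase and a barrier is counted from the complex of the two partners. The electronic distortion energy of partner A at B3LYP-D3(BJ)/def2-SVP in the gas phase, 10.6 kcal/mol, is larger than that of partner B, 3.9 kcal/mol. Between the bent partners the calculation finds an electronic interaction energy of -18.4 kcal/mol between the two distorted partners at the transition state at B3LYP-D3(BJ)/def2-SVP in the gas phase.

How high is the climb to the saddle point? The calculation gives a 7.3 kcal/mol barrier at ωB97M-V/def2-TZVP//B3LYP-D3(BJ)/def2-SVP in the gas phase, in electronic energy, above the complex of the two partners.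

Where does the step end? It ends with a reaction energy of -90.9 kcal/mol at ωB97M-V/def2-TZVP//B3LYP-D3(BJ)/def2-SVP in the gas phase, in electronic energy, between the minima at the two ends of the path.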